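On seeing the structures, the forecaster pictured a five-membered ring with one saturated carbon as the place to begin. The step in question is `COc1ccc([C:8]2=[CH:9][CH:5]=[CH:6][C@@H:2]2[SiH3:7])cc1>>COc1ccc([C@@:8]2([SiH3:7])[CH:9]=[CH:5][CH:6]=[CH:2]2)cc1`. The ring of the reactant holds five carbons: C2, C8, C9, C5 and C6. C2 is the saturated one, and it carries one hydrogen and the silyl group, whose silicon is Si7. Its ring neighbour C8 carries the para-methoxyphenyl group and stands in a double bond to C9, and a second double bond joins C5 and C6. In the product C8 is the saturated carbon, bearing both the aryl group and Si7, and the double bonds lie between C9 and C5 and between C6 and C2. Si7-C8 forms and Si7-C2 breaks. Around the ring, C8-C9 and C5-C6 drop to single bonds, while C2-C6 and C9-C5 rise to double bonds. The step drawn here, read from left to right, is a [1,5]-sigmatropic shift of a silyl group around a cyclopentadiene ring.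

The forecaster pictured silicon partly bonded to both C2 and C8 in a bridged transition state. The forecaster reasoned that silyl groups should migrate with ease because silicon was large and polarizable. It reasoned that long and soft bonds to carbon would help silicon carry the electron-deficient three-centre bonding of the bridge. The forecaster argued that the aryl group on C8 would work against the shift in two ways. In the reactant that group was expected to be conjugated with the diene and to donate into it through the methoxy group. On a saturated carbon it would lose that conjugation. C8 would also become quaternary, and the silyl group would have to approach a quaternary centre. The forecaster concluded that both effects would put the barrier somewhat above that of the unsubstituted ring. The forecaster expected a transition state of central character. It expected Si7-C8 to be very slightly shorter than Si7-C2. Both lengths should be typical of a silicon atom bridging two carbons.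

The height of the barrier is the first thing to settle. Energies are given in electronic energy with zero-point energy at ωB97X-D/def2-SVP//B3LYP-D3(BJ)/def2-SVP in the gas phase, unless something else is named, and a barrier is counted from the minimum at the reactant end of the path. The surrounding medium is one question about that height. Going from the gas phase to the SMD (solvation model based on density) continuum model of acetonitrile at B3LYP-D3(BJ)/def2-SVP, in electronic energy, moves the barrier, counted from the reactant at its lowest located minimum, by 0.2 kcal/mol, which counts as about the same. Going from the gas phase to the SMD (solvation model based on density) continuum model of toluene at B3LYP-D3(BJ)/def2-SVP, in electronic energy, moves the barrier, counted from the reactant at its lowest located minimum, by 0.2 kcal/mol, which counts as about the same. The choice of level is the other question. With the saddle point and the minima on both sides kept as optimised at B3LYP-D3(BJ)/def2-SVP, the barrier in electronic energy with zero-point energy above the minimum at the reactant end of the path in the gas phase comes to 16.7 kcal/mol at B3LYP-D3(BJ)/def2-SVP, 14.3 kcal/mol at M06-2X/6-31G(d), 13.5 kcal/mol at M06-2X/def2-TZVP, 15.4 kcal/mol at ωB97X-D/def2-TZVP and 16.0 kcal/mol at ωB97X-D/def2-SVP. The blind forecast of 15.0 kcal/mol for the barrier in electronic energy with zero-point energy above the minimum at the reactant end of the path at ωB97X-D/def2-SVP//B3LYP-D3(BJ)/def2-SVP in the gas phase lies 1.0 kcal/mol under the calculated value and counts as a hit. The step as a whole comes with a reaction energy of 7.0 kcal/mol in electronic energy with zero-point energy between the minima at the two ends of the path at ωB97X-D/def2-SVP//B3LYP-D3(BJ)/def2-SVP in the gas phase.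

The geometry of the bridge is the next question, and two distances describe it. The path opens with Si7-C2 measuring 1.92 Å at the reactant end of the path and then reaches Si7-C2 measuring 2.18 Å at the transition state. The forecast of 2.30 Å for Si7-C2 is 0.12 Å longer than the calculated value and counts as a hit. The new bond ends up as Si7-C8 measuring 1.95 Å at the product end of the path, and the optimised structure of the saddle point has Si7-C8 measuring 2.16 Å at the transition state. The forecast of 2.27 Å for Si7-C8 is 0.11 Å longer than the calculated value and counts as a hit. Si7-C8 at the transition state, 2.16 Å, and Si7-C2, 2.18 Å, are about the same.

The electronic picture of the same structure comes from bond orders and charges. Bond orders are Wiberg bond orders in the IAO basis and charges are IAO charges, at B3LYP-D3(BJ)/def2-SVP. For the two bonds to silicon the calculation assigns a bond order of 0.41 for Si7-C8 at the transition state and a bond order of 0.41 for Si7-C2. Two of the ring bonds show a bond order of 1.36 for C2-C6 and a bond order of 1.46 for C9-C5. Two further ring bonds show a bond order of 1.28 for C8-C9 and a bond order of 1.43 for C5-C6. Charges remain for the three atoms Si7, C2 and C8. The silicon atom appears as Si7 with a charge of 0.65 e at the reactant end of the path and Si7 with a charge of 0.69 e at the transition state. The saturated carbon of the reactant appears as C2 with a charge of -0.36 e at the reactant end of the path and C2 with a charge of -0.25 e at the transition state. The carbon carrying the aryl group appears as C8 with a charge of -0.01 e at the reactant end of the path and C8 with a charge of -0.10 e at the transition state.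

What remains is the course of the bond changes. Along the path the bonds change in one stage. The two forming and breaking bonds have made 53% of their change in bond order on average at the transition state. On the look of the saddle point, the blind forecast that the transition state would be central holds: this is a central transition state.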